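`CCC[C:3](=[O:1])[CH2:5][SiH:7](C)C>>CCC[C:3]([O:1][SiH:7](C)C)=[CH2:5]`

`C[SiH:7](C)[CH2:5][CH:3]=[O:1]>>C[SiH:7](C)[O:1][CH:3]=[CH2:5]`

The two reactions shown share their class: either one, taken from left to right as drawn, is a 1,3-shift of a silyl group from carbon to oxygen.

Both reactions share one reacting core: a carbonyl group, C3 double-bonded to O1, with the methylene carbon C5 on C3 and a dimethylsilyl group, through Si7, on C5. On the left-hand side the propyl member is a ketone and the hydrogen member an aldehyde. On the right-hand side each member is a silyl enol ether. In both, the new bond is Si7-O1 and the bond that breaks is Si7-C5. C3-O1 drops to a single bond, and C5-C3 rises to a double bond. The one group that is changed stands on C3: a propyl chain in the propyl member, a hydrogen atom in the hydrogen member. C3 is an atom whose bonds change, and the group sits directly on it on each side of both reactions.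

Lower means more negative or less positive, and a lower member is named only where the two differ by more than 1.0 kcal/mol; the same structures, those optimised at B3LYP-D3(BJ)/def2-SVP, are used at both levels; either member's reaction energy is a difference between the reactant and the product, each at its lowest located minimum: right-hand side less left-hand side; the reaction energies compared are electronic ones, for the gas phase.

The propyl member's reaction energy at B3LYP/def2-SVP amounts to -7.4 kcal/mol, the hydrogen member's to -10.1 kcal/mol; the difference comes to 2.7 kcal/mol, and the lower value belongs to the hydrogen member.

The reaction energies at B3LYP-D3(BJ)/def2-SVP are -6.7 kcal/mol (the propyl member) and -9.5 kcal/mol (the hydrogen member); the difference comes to 2.8 kcal/mol, and the lower value belongs to the hydrogen member.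

Run the hydrogen member's reaction forwards and the propyl member's backwards, on paper: the energy of that exchange is the hydrogen member's reaction energy less the propyl member's.

Putting B3LYP-D3(BJ)/def2-SVP in place of B3LYP/def2-SVP shifts the propyl member's reaction energy by +0.7 kcal/mol and the hydrogen member's by +0.6 kcal/mol: the difference goes from -2.7 kcal/mol to -2.8 kcal/mol, a change of 0.1 kcal/mol.

The count for this class covers 196 pairs built from 185 reactions: one reaction energy shifts by 1.4 kcal/mol and a pair's difference by 0.6 kcal/mol (median sizes); in eight pairs out of ten the difference changes by 1.4 kcal/mol at most; a lower member is named at B3LYP/def2-SVP in 156 pairs; at B3LYP-D3(BJ)/def2-SVP that member stays lower in 135, gives way in none, and the call is too close in 21; the pairs counted for the class include this pair.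

On a further pair from this class, the difference at B3LYP/def2-SVP is kept as the estimate at B3LYP-D3(BJ)/def2-SVP, with 1.4 kcal/mol either way covering eight cases out of ten; the lower member stays the lower in 135 of 156 pairs that can be ranked; for a single reaction energy the median shift is 1.4 kcal/mol: at least twice a difference's 0.6 kcal/mol; the accuracy of either level is not what these counts test.

Carried over unchanged, this pair's difference would be off by 0.1 kcal/mol, within the 1.4 kcal/mol allowed; at B3LYP/def2-SVP as at B3LYP-D3(BJ)/def2-SVP, the lower reaction energy belongs to the hydrogen member.

How often such an estimate holds was counted on some computed cases of the class; for further cases it may hold less often.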